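I start with what is drawn. `O=[C:7]=[CH:3]F` is a ketene. C7 is its central carbon, with one double bond to its oxygen and one to C3. C3 carries one fluorine and one hydrogen. `FC(F)(F)[CH:8]=[O:5]` is an aldehyde. C8 carries the trifluoromethyl group and one hydrogen, and it has a double bond to O5. That puts the fluorine on one reacting carbon and the trifluoromethyl group on another.

Now I write out the change: `O=[C:7]=[CH:3]F.FC(F)(F)[CH:8]=[O:5]>>O=[C:7]1[C@@H:3](F)[C@@H:8](C(F)(F)F)[O:5]1`. Two bonds form, C3-C8 and C7-O5. C3-C7 drops to a single bond, and C8-O5 drops to a single bond. The product has a four-membered ring of three carbons and one oxygen, a lactone. I walk round it: C7 to C3, then C3 to C8, then C8 to O5, then O5 to C7. C7 keeps its exocyclic oxygen as a carbonyl group.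

Where is the fork? I check the bond list for the second product, and it is the same list. The paths therefore go by name. The cis lactone path ends in `O=[C:7]1[O:5][C@H:8](C(F)(F)F)[C@@H:3]1F`, and the trans lactone path ends in `O=[C:7]1[O:5][C@@H:8](C(F)(F)F)[C@@H:3]1F`. I compare the two strings. C3 is drawn with the same sense in both, and C8 is drawn with the opposite sense. Fluorine and trifluoromethyl stay on their carbons, and only their relation across the ring differs.

I write down what is open. How high is the barrier on each path? How far have the new bonds come at each transition state, and do the reacting atoms carry different charges there? How do the two products compare in energy?

I take the barriers now, and I fix the convention: energies are given in electronic energy at ωB97M-V/def2-TZVP//B3LYP-D3(BJ)/def2-SVP in the gas phase, unless something else is named, and a barrier is counted from the separated molecules. Both paths start from the same ketene and the same aldehyde. I follow each one up to its saddle point, the cis lactone path and then the trans lactone path. In the calculation, the barrier in electronic energy above the separated molecules at ωB97M-V/def2-TZVP//B3LYP-D3(BJ)/def2-SVP in the gas phase on the cis lactone path, 11.7 kcal/mol, and that on the trans lactone path, 11.1 kcal/mol, are about the same. I look at the gap between them. The barrier in electronic energy above the separated molecules at ωB97M-V/def2-TZVP//B3LYP-D3(BJ)/def2-SVP in the gas phase of the trans lactone path and that of the cis lactone path lie 0.6 kcal/mol apart, which counts as about the same. That brings me to the verdict: the trans lactone path and the cis lactone path lie too close to name a winner.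

Next I look inside the two saddle points, and I fix my terms for that: by bond order is meant the Wiberg bond order in the IAO basis, by charge the IAO charge, at B3LYP-D3(BJ)/def2-SVP. How far along the way does each path stand at its top? Here the transition state is early in both paths. I set the two new bonds and the four reacting atoms side by side, path against path. For these, the two paths are about the same in the share of its change in bond order that C3-C8 has made, the share of its change in bond order that C7-O5 has made, the charge on C3, the charge on C7, the charge on C8 and the charge on O5, all at the transition state.

I turn to the products, where the drawn structures differ. For the two lactones, the reaction energy in electronic energy between the separate, relaxed molecules of the two sides at ωB97M-V/def2-TZVP//B3LYP-D3(BJ)/def2-SVP in the gas phase on the trans lactone path, -49.3 kcal/mol, is lower than that on the cis lactone path, -48.0 kcal/mol.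

One check remains. The level used for the geometries has barriers of its own, and I put them beside the first pair: the barrier in electronic energy above the separated molecules at B3LYP-D3(BJ)/def2-SVP in the gas phase on the cis lactone path, 8.1 kcal/mol, and that on the trans lactone path, 7.3 kcal/mol, are about the same.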